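`F[B-:2](F)([CH2:3][CH:6]=[CH2:5])[N+:9](C1CCC1)=[CH2:7]>>F[B:2](F)[N:9](C1CCC1)[CH2:7][CH2:5][CH:6]=[CH2:3]`

`COC(=O)C[N+:9]([B-:2](F)(F)[CH2:3][CH:6]=[CH2:5])=[CH2:7]>>COC(=O)C[N:9]([B:2](F)F)[CH2:7][CH2:5][CH:6]=[CH2:3]`

The two reactions drawn here belong to one class: read from left to right, each is a transfer of the allyl group from boron to the imine carbon within the adduct of an allylborane with an imine, over a ring of six, giving an aminoborane.

One group on N9 is all that changes: the cyclobutyl member carries a ring of four carbons there, joined through one of its ring carbons, and the (methoxycarbonyl)methyl member carries a methylene that bears a methyl ester. The rest is the same in both members. Each starting molecule has B2, with two fluorines, bonded to N9 and to the allyl carbon C3; the formal charges are minus on B2 and plus on N9. N9 is double-bonded to the methylene carbon C7. C3 runs on to C6 and the terminal alkene carbon C5. These six atoms, B2, C3, C6, C5, C7 and N9, make up the ring of the reaction. C5-C7 forms and C3-B2 breaks. In the same step C5-C6 drops to a single bond, C6-C3 rises to a double bond and N9-C7 drops to a single bond. The varied group stands directly on N9, a ring atom that gives up its double bond to C7 and sits next to both B2 and C7. Each product is a neutral aminoborane: B2 keeps its two fluorines and stays on N9, and N9 holds the varied group and a four-carbon chain, C7, C5, C6, C3, that ends in a terminal alkene.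

A barrier means, for both members, the height above the reactant at its lowest located minimum; the geometries come from the gas phase for both media; every barrier below is an electronic energy at B3LYP-D3(BJ)/def2-SVP; which barrier is the lower is said only for gaps over 1.0 kcal/mol.

The cyclobutyl member comes to a barrier of 6.3 kcal/mol in the gas phase, the (methoxycarbonyl)methyl member to one of 4.4 kcal/mol; between the two lies a gap of 1.9 kcal/mol, the (methoxycarbonyl)methyl member being the lower.

The cyclobutyl member's barrier stands at 8.3 kcal/mol and the (methoxycarbonyl)methyl member's at 5.6 kcal/mol in a conductor-like polarizable continuum model of acetonitrile, a gap of 2.7 kcal/mol with the (methoxycarbonyl)methyl member as the lower.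

From the gas phase to the conductor-like model of acetonitrile the cyclobutyl member's barrier moves by +2.0 kcal/mol and the (methoxycarbonyl)methyl member's by +1.2 kcal/mol; the (methoxycarbonyl)methyl member's barrier less the cyclobutyl member's makes a gap of -1.9 kcal/mol before the change and of -2.7 kcal/mol after, a move of 0.8 kcal/mol.

Across 213 counted pairs of 158 reactions in this class, the sizes of the moves have these medians: 2.0 kcal/mol for a barrier, 0.5 kcal/mol for a gap; for eight of ten gaps the move is 1.0 kcal/mol or less; taken over the 136 pairs whose gap is called in the gas phase: the same order in the conductor-like model of acetonitrile in 119, the other order in none, too close to call in 17; this pair is among those counted.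

Where a further pair of the class comes in, the gap in the conductor-like model of acetonitrile is usually found within 1.0 kcal/mol of the gap in the gas phase; the barriers themselves move at least twice as far: 2.0 kcal/mol in the median against 0.5 kcal/mol; how true the continuum model is lies outside these numbers.

With 0.8 kcal/mol, the move of this pair's gap lies within the allowance of 1.0 kcal/mol; the order of the two holds, with the (methoxycarbonyl)methyl member the lower in the gas phase as in the conductor-like model of acetonitrile.

How often such an estimate holds was counted on some computed cases of the class; for further cases it may hold less often.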